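The bonds to be made and broken can be read from the reaction as drawn: `FC(F)(F)[C:2](=[CH2:3])[CH-:8][N+:5]#[C:6]C1CCC1>>FC(F)(F)[C:2]1=[CH:8][N:5]=[C:6](C2CCC2)[CH2:3]1`. C6-C3 forms, and no bond breaks as drawn. Beside it, C2-C3 drops to a single bond, C8-C2 rises to a double bond, and C6-N5 drops to a double bond. The reactant carries a negative charge on C8 and a positive charge on N5, and the trifluoromethyl group stands on C2, the cyclobutyl group on C6. The product has a five-membered ring and no formal charges.

As drawn, from left to right, this step is a 1,5-electrocyclisation of a C-vinyl nitrile ylide.

How high is the barrier to this closure? Is it one number, or does it depend on where the count starts, on the level of theory and on the medium?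

A convention comes first: unless something else is named, barriers are counted from the reactant at its lowest located minimum and given in electronic energy, in the gas phase, at ωB97M-V/def2-TZVP//B3LYP-D3(BJ)/def2-SVP. For this closure the calculation gives a barrier of 10.5 kcal/mol at ωB97M-V/def2-TZVP//B3LYP-D3(BJ)/def2-SVP in the gas phase, in electronic energy, above the reactant at its lowest located minimum.

From where does the count start? The lowest minimum of the reactant is one zero. The path itself begins at a minimum of its own, and from that point the step has a barrier of 10.1 kcal/mol at ωB97M-V/def2-TZVP//B3LYP-D3(BJ)/def2-SVP in the gas phase, in electronic energy, above the minimum at the reactant end of the path.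

What does the level of theory do to the count? Level after level on the same structures (the saddle point and the minima on both sides, from B3LYP-D3(BJ)/def2-SVP), the barrier in electronic energy above the reactant at its lowest located minimum in the gas phase reads 14.7 kcal/mol at B3LYP-D3(BJ)/def2-SVP, 14.0 kcal/mol at B3LYP/6-31G(d), 11.2 kcal/mol at PBE0-D3(BJ)/def2-TZVP, 11.5 kcal/mol at ωB97X-D/6-311+G(d,p) and 10.5 kcal/mol at ωB97M-V/def2-TZVP. Each other level can then be set against the level of the geometry. In electronic energy in the gas phase, the change from B3LYP-D3(BJ)/def2-SVP to B3LYP/6-31G(d)//B3LYP-D3(BJ)/def2-SVP moves the barrier, counted from the reactant at its lowest located minimum, by 0.7 kcal/mol: the two values count as about the same. With the next level, in electronic energy in the gas phase, the change from B3LYP-D3(BJ)/def2-SVP to PBE0-D3(BJ)/def2-TZVP//B3LYP-D3(BJ)/def2-SVP lowers the barrier, counted from the reactant at its lowest located minimum, by 3.5 kcal/mol. And with the one after it, in electronic energy in the gas phase, the change from B3LYP-D3(BJ)/def2-SVP to ωB97X-D/6-311+G(d,p)//B3LYP-D3(BJ)/def2-SVP lowers the barrier, counted from the reactant at its lowest located minimum, by 3.2 kcal/mol.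

The last question is the medium: what happens once a continuum surrounds the molecule? For the polar case, the barrier, counted from the reactant at its lowest located minimum, moves by 0.8 kcal/mol on the way from the gas phase into a conductor-like polarizable continuum model of acetonitrile, at B3LYP-D3(BJ)/def2-SVP, in electronic energy: the two values count as about the same. The second model of the same solvent comes next: the barrier, counted from the reactant at its lowest located minimum, moves by 0.7 kcal/mol on the way from the gas phase into the SMD (solvation model based on density) continuum model of acetonitrile, at B3LYP-D3(BJ)/def2-SVP, in electronic energy: the two values count as about the same. Turning to the other solvent, the barrier, counted from the reactant at its lowest located minimum, moves by 0.5 kcal/mol on the way from the gas phase into a conductor-like polarizable continuum model of toluene, at B3LYP-D3(BJ)/def2-SVP, in electronic energy: the two values count as about the same. Its second model comes last: the barrier, counted from the reactant at its lowest located minimum, moves by 0.0 kcal/mol on the way from the gas phase into the SMD (solvation model based on density) continuum model of toluene, at B3LYP-D3(BJ)/def2-SVP, in electronic energy: the two values count as about the same.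

Where does the closure lead? The closure shows a reaction energy of -42.7 kcal/mol at B3LYP-D3(BJ)/def2-SVP in the gas phase, in electronic energy, between the minima at the two ends of the path. The step ends on a reaction energy of -51.4 kcal/mol at ωB97M-V/def2-TZVP//B3LYP-D3(BJ)/def2-SVP in the gas phase, in electronic energy, between the minima at the two ends of the path.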